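`CCOc1cc[c:7]([O:9][C:6](C)=[S:5])cc1`

The bonds to be made and broken are C7-S5 and C7-O9, in the reaction `CCOc1cc[c:7]([O:9][C:6](C)=[S:5])cc1>>CCOc1cc[c:7]([S:5][C:6](C)=[O:9])cc1`. As drawn, from left to right, this step is a 1,3 shift of an aryl group from oxygen to sulfur in O-aryl thiono compounds. The reactant is a neutral benzene derivative with two ring substituents para to each other: an ethoxy group and, on ring carbon C7, the oxygen O9. Both ring neighbours of C7 carry hydrogen. O9 links the ring to C6, a carbon that bears a methyl group and a double bond to the sulfur S5. S5 has C6 as its only neighbour, and two atoms, O9 and C6, separate it from C7. C7-S5 forms and C7-O9 breaks in the same step, and O9-C6 rises to a double bond and C6-S5 drops to a single bond. The product is an isomer of the reactant: the ring now bears sulfur at C7, S5 bridges the ring and C6, and O9 is the carbonyl oxygen on C6. Geometries from B3LYP-D3(BJ)/def2-SVP; on them electronic energies in the gas phase, barriers from the reactant at its lowest located minimum. This step's barrier reads 44.4 kcal/mol at B3LYP/def2-SVP and 43.9 kcal/mol at B3LYP-D3(BJ)/def2-SVP, a move by -0.5 kcal/mol. The median move among 253 steps of its class computed alike is -0.2 kcal/mol; between -0.5 kcal/mol and +0.3 kcal/mol fall eight of ten moves: this step lies at the lower edge of that span. At -0.2 kcal/mol the class's median move adds little, so the allowance matters most; take the barrier at B3LYP/def2-SVP of a next step computed alike and add the median of its class; the barrier at B3LYP-D3(BJ)/def2-SVP should lie within 0.5 kcal/mol of that: among the steps counted the allowance covered eight of ten or more. By themselves this step's two barriers differ by 0.5 kcal/mol; the median puts the sum at 44.2 kcal/mol, a distance of 0.3 kcal/mol: within the allowance. This step is one of the 253 steps counted.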